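`[H]/[N:3]=[C:6](N)\[C:7](O)=[C:4](\C)O`

Start with the bonds, class. Two new bonds are needed: C4-C6 forms, and C7-N3 forms. Look at the reactant, `[H]/[N:3]=[C:6](N)\[C:7](O)=[C:4](\C)O`. N3 is drawn with a double bond to C6, C6 is joined to C7, and C7 is drawn with a double bond to C4. That is a chain of four atoms, open from N3 to C4. What becomes of the two double bonds? In the product, `C[C@:4]1(O)[C@@:6]2(N)[NH:3][C@:7]21O`, C6-N3 drops to a single bond and C7-C4 drops to a single bond. Read the product slowly and you find two three-membered rings that share the bond between C6 and C7: one holds N3, C6 and C7, the other holds C4, C6 and C7. The amino group stays on C6, a hydroxyl group stays on C7, and C4 keeps its methyl group and its hydroxyl group. At the saddle point the reacting atoms form a ring of four atoms, namely N3, C6, C7 and C4.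

Now you can ask what a chemist always asks. How high is the barrier for closing both rings in the same step? And how far does that number move when the same structures are handed to another level? Before any energy, the convention: unless something else is named, an energy here is an electronic energy at B3LYP-D3(BJ)/def2-SVP in the gas phase, and a barrier is counted from the minimum at the reactant end of the path. The saddle point and the minima on both sides of it were optimised at B3LYP-D3(BJ)/def2-SVP, and each other level is a single point on those structures.

For the climb the calculation gives an 89.8 kcal/mol barrier in electronic energy above the minimum at the reactant end of the path at B3LYP-D3(BJ)/def2-SVP in the gas phase. Where does the path end? The calculation gives a 61.8 kcal/mol reaction energy in electronic energy between the minima at the two ends of the path at B3LYP-D3(BJ)/def2-SVP in the gas phase.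

Take the next level by name. Here the calculation gives a 92.3 kcal/mol barrier in electronic energy above the minimum at the reactant end of the path at M06-2X/def2-TZVP//B3LYP-D3(BJ)/def2-SVP in the gas phase. Set against the geometry's own level, going from B3LYP-D3(BJ)/def2-SVP to M06-2X/def2-TZVP//B3LYP-D3(BJ)/def2-SVP, in electronic energy in the gas phase, raises the barrier, counted from the minimum at the reactant end of the path, by 2.5 kcal/mol. For the two ends of the path you get a 54.2 kcal/mol reaction energy in electronic energy between the minima at the two ends of the path at M06-2X/def2-TZVP//B3LYP-D3(BJ)/def2-SVP in the gas phase.

One level remains. What does it make of the same saddle point? The calculation gives a 90.8 kcal/mol barrier in electronic energy above the minimum at the reactant end of the path at ωB97M-V/def2-TZVP//B3LYP-D3(BJ)/def2-SVP in the gas phase, and for the ends of the path a 56.3 kcal/mol reaction energy in electronic energy between the minima at the two ends of the path at ωB97M-V/def2-TZVP//B3LYP-D3(BJ)/def2-SVP in the gas phase. As for the shift, going from B3LYP-D3(BJ)/def2-SVP to ωB97M-V/def2-TZVP//B3LYP-D3(BJ)/def2-SVP, in electronic energy in the gas phase, moves the barrier, counted from the minimum at the reactant end of the path, by 1.0 kcal/mol, which counts as about the same.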